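The forecaster thought at once of a geminal loss of dihydrogen. I retell its reasoning before I look at anything else. The starting ring is `[H]/N=C1/C=C(C)[CH2:6][O:9]1`, a five-membered ring with an exocyclic imine. C6 is its methylene carbon. It carries H6a and H6b and is bonded to the ring oxygen O9. In the step, C6-H6a breaks. C6-H6b breaks. H6a-H6b forms. The ring that stays is `CC1=C=[O+]C([NH-])=C1`, and `[H][H]` departs.

The forecaster reasoned that this would be carbene formation with no helping partner. It reasoned that two strong bonds to hydrogen would have to go while only one new bond would come in return. It thought that the lone pair on O9 would ease the cost by feeding the orbital that empties on C6. The forecaster judged that the charge-separated product would still lie high above the reactant. From there it expected a costly barrier. It reasoned that a step so costly in energy should have a late transition state. The new bond between the hydrogens was expected to be close to finished, only slightly stretched beyond free dihydrogen. The forecaster pictured the two bonds from carbon stretching unevenly, and it guessed that C6-H6b would be stretched but still in reach of C6.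

Now I go through the calculation, one item at a time. I start with geometry. I commit to the new bond as my opening question. How close are the two hydrogens at the saddle point? The optimised structure has an H6a-H6b distance of 0.90 Å at the transition state. The forecast of 1.00 Å for H6a-H6b is 0.10 Å longer than the calculated value and counts as a hit.

Then the bonds from carbon. In the reactant minimum I find a C6-H6b distance of 1.11 Å at the reactant end of the path. At the saddle point, C6-H6b at the transition state, 2.02 Å, is longer than C6-H6a, 1.37 Å. On the C6-H6b separation, the blind forecast of 1.45 Å for C6-H6b at the transition state is 0.57 Å shorter than the calculated value.

I note the motion at the saddle point. The frequency analysis yields a single imaginary frequency of 647i cm-1.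

Next I need the height. I fix the convention once: what follows is electronic energy at ωB97M-V/def2-TZVP on geometries from B3LYP-D3(BJ)/def2-SVP in the gas phase wherever nothing else is named, with each barrier counted from the minimum at the reactant end of the path. How do the three levels place the barrier? I take the geometry level as the starting entry, and it has a barrier of 88.2 kcal/mol in electronic energy above the minimum at the reactant end of the path at B3LYP-D3(BJ)/def2-SVP in the gas phase. A second functional returns a barrier of 95.3 kcal/mol in electronic energy above the minimum at the reactant end of the path at M06-2X/def2-TZVP//B3LYP-D3(BJ)/def2-SVP in the gas phase. The reference level of this text comes out with a barrier of 93.5 kcal/mol in electronic energy above the minimum at the reactant end of the path at ωB97M-V/def2-TZVP//B3LYP-D3(BJ)/def2-SVP in the gas phase. The blind forecast of 85.0 kcal/mol for the barrier in electronic energy above the minimum at the reactant end of the path at ωB97M-V/def2-TZVP//B3LYP-D3(BJ)/def2-SVP in the gas phase lies 8.5 kcal/mol under the calculated value.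

What remains is the place of the saddle point along the path. For that I need bond orders, and a definition: by bond order is meant the Wiberg bond order in the IAO basis, by charge the IAO charge, at B3LYP-D3(BJ)/def2-SVP. Bond by bond, H6a-H6b has covered 53% of the way to its product bond order at the transition state, and C6-H6a has covered 54% of the way to its product bond order. For the other bond from carbon, C6-H6b has covered 67% of the way to its product bond order. As a mean, the three forming and breaking bonds have made 58% of their change in bond order on average. As to where that puts the saddle point, the blind forecast that the transition state would be late does not hold: this is a central transition state.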